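`c1coc([C:5]([O:6][CH2:2][CH:1]=[CH2:4])=[S:8])n1`

How does the allyl group get from oxygen to sulfur in this compound, and what does the move cost?

Let us begin with the ring of six atoms in which the bonds change: S8, C5, O6, C2, C1 and C4. Go round it and you pass from the sulfur S8 to C5, on to O6, along the three carbons C2, C1 and C4, and from there back to S8, where the new link closes the ring. Here is the reaction as drawn, with those labels on the atoms: `c1coc([C:5]([O:6][CH2:2][CH:1]=[CH2:4])=[S:8])n1>>c1coc([C:5](=[O:6])[S:8][CH2:4][CH:1]=[CH2:2])n1`. The step drawn here, read from left to right, is a concerted [3,3] rearrangement of an O-allylic thiono compound to the S-allylic thiolo compound.

Read the two sides against each other, atom by atom. On the left, C5 holds S8 by a double bond and O6 by a single bond, O6 carries the chain through C2, and C1 and C4 share the carbon-carbon double bond. On the right, C5 holds O6 by the double bond and S8 by a single bond, S8 carries the chain through C4, and C1 and C2 share the carbon-carbon double bond. So the chain has changed ends: the carbon that held the oxygen is now a methylene end, and the methylene end of the left side now holds the sulfur. The five-membered ring on C5, with its nitrogen and its oxygen, is drawn alike on both sides.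

One bond forms and one breaks: S8-C4 forms, O6-C2 breaks. Around them, C5-O6 rises to a double bond, S8-C5 drops to a single bond, C2-C1 rises to a double bond and C1-C4 drops to a single bond.

You need two conventions for the numbers that come next. Barriers are counted from the minimum at the reactant end of the path; unless something else is named they are given in electronic energy, in the gas phase, at B3LYP-D3(BJ)/def2-SVP. The bond orders are of Wiberg's kind, in the IAO basis. In the calculation, the path has a single stage.

Now keep your eye on S8 and C4, and on O6 and C2. 1% into the stretch of the path in which the bonds change, the electronic energy at B3LYP-D3(BJ)/def2-SVP in the gas phase stands at 15.4 kcal/mol above the minimum at the reactant end of the path; S8-C4 is 2.80 Å long (bond order 0.05), O6-C2 is 1.49 Å long (0.85).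

Where does the transition state lie? The transition state lies at 37% of the stretch of the path in which the bonds change. Its six reacting atoms form a boat: they lie roughly as in the boat form of cyclohexane, not as in its chair form. How high does it stand? The calculation arrives at a barrier of 27.2 kcal/mol in electronic energy above the minimum at the reactant end of the path at B3LYP-D3(BJ)/def2-SVP in the gas phase. Beside that stands a barrier of 31.7 kcal/mol in electronic energy above the minimum at the reactant end of the path at ωB97M-V/def2-TZVP//B3LYP-D3(BJ)/def2-SVP in the gas phase. How far have the forming and the breaking bond come there? The two forming and breaking bonds have made 43% of their change in bond order at the transition state, on average: by that measure (under 40% early, over 60% late) it is central; where it lies on the way, in per cent of the stretch, is another measure.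

Return now to S8 and C4, and to O6 and C2. 51% into the stretch of the path in which the bonds change, the electronic energy at B3LYP-D3(BJ)/def2-SVP in the gas phase stands at 25.3 kcal/mol above the minimum at the reactant end of the path; S8-C4 is 2.44 Å long (bond order 0.51), O6-C2 is 2.06 Å long (0.23). At 51% of that stretch the path is not yet at its end: the energy there lies 35.8 kcal/mol above the minimum at the product end of the path. For this step, the calculation returns a -10.5 kcal/mol reaction energy in electronic energy between the minima at the two ends of the path at B3LYP-D3(BJ)/def2-SVP in the gas phase.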